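Start with the drawing, as one would before setting up any reaction. Every member is a four-membered ring of three carbons and one nitrogen, and `Fc1ccc([C@@H:8]2[CH2:5][CH:6]=[N:9]2)cc1` stands for the lot. C8 carries the varied group and one hydrogen, and it is bonded to C5 and N9. C5 is a methylene, and C6 carries one hydrogen and a double bond to N9.

The step is a ring opening, written out for the 4-fluorophenyl case as `Fc1ccc([C@@H:8]2[CH2:5][CH:6]=[N:9]2)cc1>>Fc1ccc(/[CH:8]=[N:9]/[CH:6]=[CH2:5])cc1`. C5-C8 breaks. C5-C6 rises to a double bond, N9-C8 rises to a double bond, and C6-N9 drops to a single bond. The open chain from that case is `C=C/N=C/c1ccc(F)cc1`, and the other five members make the same changes at the same atoms.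

The varied group therefore sits directly on the reacting skeleton: on C8, at one end of the bond that breaks, and next door to N9. Five members put a benzene ring there. Four of those rings carry one substituent, opposite the point of attachment: fluorine, methoxy, bromine or trifluoromethyl. The fifth, in `Fc1c(F)c(F)c([C@H:8]2[CH2:5][CH:6]=[N:9]2)c(F)c1F`, has fluorine on all five free ring carbons, including the two flanking the point of attachment. The sixth member, `C[C@H:8]1[CH2:5][CH:6]=[N:9]1`, has a plain methyl group on C8.

Two things are open. How high is the climb for each member, and what else changes from member to member along with it?

Before any numbers, note that what follows is electronic energy at ωB97M-V/def2-TZVP on geometries from B3LYP-D3(BJ)/def2-SVP in the gas phase wherever nothing else is named, with each barrier counted from the reactant at its lowest located minimum. The members go side by side in pairs, beginning with two of the singly substituted rings: the barrier in electronic energy above the reactant at its lowest located minimum at ωB97M-V/def2-TZVP//B3LYP-D3(BJ)/def2-SVP in the gas phase for the 4-fluorophenyl member, 29.4 kcal/mol, and that for the 4-methoxyphenyl member, 28.8 kcal/mol, are about the same. Next, one bromine on the ring stands beside five fluorines, and the barrier in electronic energy above the reactant at its lowest located minimum at ωB97M-V/def2-TZVP//B3LYP-D3(BJ)/def2-SVP in the gas phase for the pentafluorophenyl member, 32.5 kcal/mol, is higher than that for the 4-bromophenyl member, 29.9 kcal/mol. The third pair sets the trifluoromethyl ring beside the plain methyl group: the barrier in electronic energy above the reactant at its lowest located minimum at ωB97M-V/def2-TZVP//B3LYP-D3(BJ)/def2-SVP in the gas phase for the methyl member, 33.9 kcal/mol, is higher than that for the 4-(trifluoromethyl)phenyl member, 30.5 kcal/mol. Across the six, the computed barriers span a range of 5.1 kcal/mol between the lowest and the highest value of the barrier in electronic energy above the reactant at its lowest located minimum at ωB97M-V/def2-TZVP//B3LYP-D3(BJ)/def2-SVP in the gas phase in the series.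

Now to the saddle point itself, where the charges are IAO charges and the bond orders are of Wiberg's kind, in the IAO basis, at B3LYP-D3(BJ)/def2-SVP. Where does the ring opening stand at that point? The transition state is central in all six members. What charge do the two atoms of the breaking bond carry there? In the 4-methoxyphenyl ring opening, that bond joins C8 with a charge of 0.04 e at the transition state of the 4-methoxyphenyl member to C5 with a charge of -0.36 e. With five fluorines on the ring, it joins C8 with a charge of 0.02 e at the transition state of the pentafluorophenyl member to C5 with a charge of -0.34 e. With the methyl group on C8, it joins C8 with a charge of 0.06 e at the transition state of the methyl member to C5 with a charge of -0.36 e.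

Then comes the balance between the ring and the open chain. The first pair of members brings a reaction energy of -9.6 kcal/mol in electronic energy between the separate, relaxed molecules of the two sides at ωB97M-V/def2-TZVP//B3LYP-D3(BJ)/def2-SVP in the gas phase for the 4-fluorophenyl member and a reaction energy of -10.2 kcal/mol in electronic energy between the separate, relaxed molecules of the two sides at ωB97M-V/def2-TZVP//B3LYP-D3(BJ)/def2-SVP in the gas phase for the 4-methoxyphenyl member. The second pair brings a reaction energy of -9.1 kcal/mol in electronic energy between the separate, relaxed molecules of the two sides at ωB97M-V/def2-TZVP//B3LYP-D3(BJ)/def2-SVP in the gas phase for the 4-bromophenyl member and a reaction energy of -5.5 kcal/mol in electronic energy between the separate, relaxed molecules of the two sides at ωB97M-V/def2-TZVP//B3LYP-D3(BJ)/def2-SVP in the gas phase for the pentafluorophenyl member. The third pair brings a reaction energy of -8.5 kcal/mol in electronic energy between the separate, relaxed molecules of the two sides at ωB97M-V/def2-TZVP//B3LYP-D3(BJ)/def2-SVP in the gas phase for the 4-(trifluoromethyl)phenyl member and a reaction energy of -6.3 kcal/mol in electronic energy between the separate, relaxed molecules of the two sides at ωB97M-V/def2-TZVP//B3LYP-D3(BJ)/def2-SVP in the gas phase for the methyl member.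

Does the reaction energy go along with the barrier here?

Among the six members, in every pair that differs in both, the lower barrier in electronic energy above the reactant at its lowest located minimum at ωB97M-V/def2-TZVP//B3LYP-D3(BJ)/def2-SVP in the gas phase goes with the lower reaction energy between the separate, relaxed molecules of the two sides; in one further pair the barrier differs though the reaction energy does not.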